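Take the structures as drawn: `Fc1cccc([C:9]#[CH:8])c1C(Nc1ccc(Oc2cc(cc(C(F)(F)F)c2)C(F)(F)F)cc1)=O.[N:1](C1CCCCC1)=[N+:3]=[N-:6]>>[c:9]1([cH:8][n:1]([n:3][n:6]1)C1CCCCC1)-c1c(C(Nc2ccc(cc2)Oc2cc(cc(c2)C(F)(F)F)C(F)(F)F)=O)c(ccc1)F`.

On the left stand two molecules. The substrate ends in a carbon-carbon triple bond: C9 is attached to a benzene ring, and C8 carries the terminal hydrogen. That ring also bears a fluorine, and an amide carbonyl sits between the fluorine and the alkyne. The amide nitrogen is joined to a second benzene ring, and an ether oxygen links this to a third ring with two trifluoromethyl groups. The cyclohexyl azide is a chain of three nitrogens: N1 bears the cyclohexyl ring, N3 stands in the middle, and N6 is the open end. On the right the two molecules have become one, and the product holds a new five-membered ring. In that product C8 is bonded to N1 and C9 is bonded to N6.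

Read left to right, the step is a cycloaddition of an azide to a terminal alkyne that gives the 1,4-triazole.

What barrier would somebody predict from the drawing? The forecaster had the structures, the bonds that change, the method and the questions, and no number. The forecaster reasoned that bending the linear azide and the linear alkyne would be the main cost. It thought that the fluorine and the ortho amide would make the aryl ring mildly electron-poor, and that this should help a little. The forecaster also expected dispersion between the large partners to lower the barrier somewhat.

And the two forming bonds? The forecaster reasoned that the large secondary alkyl group on N1 would keep that nitrogen farther from the alkyne. It expected the slim terminal nitrogen N6 to approach C9 more closely. The forecaster thought that the aryl group could stabilise the developing bending at C9. The forecaster concluded that C9-N6 would be the shorter bond and that C8-N1 would be the longer one.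

What energies belong to this step? Barriers are counted from the separate molecules, in gas-phase electronic energy. Energies and geometries stem from OrbMol v2, a neural network potential. The potential approximates ωB97M-V with def2-TZVPD. Energies and geometries both include a correction from a small network trained on related steps at the potential's target DFT level. For the overall step the computation gives a reaction energy of -75.2 kcal/mol, between the separate, relaxed molecules of the two sides.

How high is the saddle point? This step has a barrier of 15.3 kcal/mol. The blind guess of 18.0 kcal/mol for the barrier came out 2.7 kcal/mol too high. One starting conformer stands behind the barrier.

What has become of the multiple bonds at the transition state? GFN2-xTB provided charges and Wiberg bond orders. That structure has a bond order of 2.52 for C8-C9 at the saddle, beside a bond order of 2.10 for N3-N6.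

What do the forming bonds carry there? The saddle point shows a bond order of 0.29 for C8-N1, beside a bond order of 0.24 for C9-N6.

What are the lengths of these new bonds? The optimised transition state has C8-N1 of length 2.07 Å at the saddle point, beside C8-N1 measuring 1.35 Å in the path's last minimum. The blind guess of 2.23 Å for C8-N1 in the transition state was 0.16 Å too long.

For the bond to the aryl-bearing carbon, the computation shows C9-N6 of length 2.20 Å at the saddle, beside C9-N6 at 1.36 Å at the product end. The blind forecast of 2.10 Å for C9-N6 at the saddle point turned out 0.10 Å too short.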